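`CC[C:2]1(C)[CH2:8][C:6](=O)[CH2:9]1`

Notes to self: C8-C2 and C9-C6 are the two bonds to break in `CC[C:2]1(C)[CH2:8][C:6](=O)[CH2:9]1>>CC[C:2](C)=[CH2:9].O=[C:6]=[CH2:8]`. The step drawn here, read from left to right, is a [2+2] cycloreversion of a cyclobutanone to a ketene and an alkene. The reactant `CC[C:2]1(C)[CH2:8][C:6](=O)[CH2:9]1` has one four-membered carbon ring with a ketone in it. C6 is the carbonyl carbon, and its ring neighbours are the methylene carbons C8 and C9. C2 is the fourth ring atom, bonded to both of those methylene carbons, and it carries an ethyl group and a methyl group. The product side has two molecules. The ketene `O=[C:6]=[CH2:8]` holds C8, C6 and the oxygen; here C8-C6 rises to a double bond, which gives C6 two double bonds, one to oxygen and one to C8. The alkene `CC[C:2](C)=[CH2:9]` holds C2 and C9; here C2-C9 rises to a double bond, and C9 is a methylene end. Neither double bond joins a new pair of atoms: C8 and C6 are neighbours in the ring, and so are C2 and C9. Electronic energies in the gas phase are used throughout; a reaction energy is the difference between the separate, relaxed molecules of the two sides; the two levels differ in how the energy is computed, not in the structures: the geometries are those of B3LYP-D3(BJ)/def2-SVP. This step's reaction energy reads 25.4 kcal/mol at B3LYP-D3(BJ)/def2-SVP and 18.8 kcal/mol at B3LYP-D3(BJ)/def2-TZVP; the shift is -6.6 kcal/mol. Over 53 counted steps of this class, the same change of level shifts the reaction energy by -6.6 kcal/mol in the median, by -7.3 kcal/mol to -6.1 kcal/mol in eight of ten; among those counted, this step lies inside that span. On a further step of the class, take 6.6 kcal/mol off the value at B3LYP-D3(BJ)/def2-SVP, and the result estimates that step's reaction energy at B3LYP-D3(BJ)/def2-TZVP, give or take 0.7 kcal/mol (how far that span reaches from its median); that margin is on the change of level alone. On this step 25.4 kcal/mol less 6.6 kcal/mol gives 18.8 kcal/mol, which is the value computed at B3LYP-D3(BJ)/def2-TZVP to the tenth; the rule aside, 6.6 kcal/mol separates the value at B3LYP-D3(BJ)/def2-SVP from the value at B3LYP-D3(BJ)/def2-TZVP.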